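In the reactant `C=[C:1](NN)[O:9][CH2:8][NH:6]C`, C1 is the inner carbon of a terminal alkene and bears a hydrazino group and the ether oxygen O9. O9 is bonded to the methylene carbon C8. C8 in turn carries N6, a secondary amine nitrogen with a methyl group. The products are `[O:9]=[CH2:8]` and `C=[C:1](NN)[NH:6]C`. Setting the two sides next to each other shows which bonds change. N6-C1 forms. C1-O9 breaks, and C8-N6 breaks as well. C8-O9 rises to a double bond. The reacting atoms C1, O9, C8 and N6 form a ring of four atoms at the transition state.

The forecaster reasoned, probably mistakenly, that C1, with an oxygen, a hydrazino nitrogen and the alkene on it, would offer the lone pair of N6 hardly any positive charge to bond to (though a poor electrophile, C1 is positively polarised by its two heteroatoms). The new bond N6-C1 was therefore expected to be long and weak at the saddle point. The forecaster argued that O9 could stabilise C8 as carbonyl character builds up there, so that C8-N6 should be clearly stretched and further along than N6-C1. The forecaster judged a four-centre arrangement to be poorly stabilised, and it thought that the products would not lie much under the reactant. A high barrier was expected on those two grounds.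

The saddle point and the energies are the RGD1 data set's: electronic energies at B3LYP-D3/TZVP in the gas phase, each side as the set optimised it, each molecule on its own. The set assigned the saddle point to this reaction with a trained classifier and reports no path followed from it at a DFT level. Bond orders (Wiberg, IAO basis) and IAO charges are ours, at B3LYP-D3(BJ)/def2-SVP on the set's geometries.

The optimised saddle point has N6-C1 at 1.78 Å and C1-O9 at 1.79 Å and C8-N6 at 1.49 Å at the transition state. For the forming bond, the forecast of 2.00 Å for N6-C1 is 0.22 Å longer than the calculated value. The forecast of 1.90 Å for C8-N6 is 0.41 Å longer than the calculated value. How far has each bond changed in this one picture? By the bond orders, N6-C1 stands at 52% of its change in bond order, and C1-O9 stands at 51% of its change in bond order. The third bond of the ring gives another number: C8-N6 stands at 13% of its change in bond order. Of the two breaking bonds, at the transition state, C1-O9 is further along than C8-N6, because the bond order of C8-N6 at the transition state, 0.92, is larger than that of C1-O9, 0.49. The bond to the departing carbonyl oxygen shows a bond order of 1.07 for C8-O9 at the transition state. Now the nitrogen's two bonds side by side: the forecast that C8-N6 would be further along than N6-C1 at the transition state does not hold: at the transition state, C8-N6 is less advanced than N6-C1; by the shares of their change, 52% for N6-C1 and 13% for C8-N6. Over the whole ring, on average the three forming and breaking bonds stand at 38% of their change in bond order, and the saddle point is early. The spread among the shares is expressed by a synchronicity of 0.66 at the transition state.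

The energies come next. The calculation finds a barrier of 55.5 kcal/mol above the reactant. On the height of this climb, the blind forecast of 38.0 kcal/mol for the barrier lies 17.5 kcal/mol under the calculated value. The comparison of the two sides yields a reaction energy that comes to 10.7 kcal/mol. For the way back, from formaldehyde and the enamine, there remains a reverse barrier of 44.8 kcal/mol above the separate products.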